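Which bonds change in this step? Here it is: `[Pd+:3]<-1(<-[P:1](c2ccccc2)(c2ccccc2)CCC[P:6]1(c1ccccc1)c1ccccc1)[CH2:4][CH2:5]c1c(ccc(c1)-c1nc(C(OC)=O)c(c(n1)O)O)C>>[PdH+:3]<-1<-2(<-[P:6](c3ccccc3)(CCC[P:1]1(c1ccccc1)c1ccccc1)c1ccccc1)<-[CH2:4]=[CH:5]2c1c(ccc(-c2nc(O)c(c(n2)C(=O)OC)O)c1)C` By the drawing, Pd3-H5 forms, and C5-H5 breaks; C5 joins Pd3 as part of the bound alkene. The step is the loss of a beta hydrogen from a cationic palladium alkyl to the metal. An arrow in the drawing shows a ligand atom that lends electrons to the metal, and neighbouring carbons with arrows are held side-on as one unit. A neural network potential named OrbMol v2 yielded the energies and structures.

Now read what sits on the metal. At the start Pd3 carries bis(diphenylphosphino)propane. At the start H5 and C5 are held by Pd3 in an agostic contact, which the drawing omits. The complex bears a single positive charge overall, with no counterion. On Pd3, C4 lies opposite P1 at the start and the former H5 opposite P6 at the end, and no rearranged form was calculated. Beyond the metal, C5 carries a benzene ring with a methyl group beside the point of attachment, and that ring bears a pyrimidine with a methyl ester and hydroxy groups.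

A forecaster was given the kind of step, the drawing and a short note on the start, and no number. It reasoned that H5 already bridged C5 and Pd3, so only a brief further slide toward the metal remained, with C4 and C5 turning toward a side-on alkene, and it judged the barrier low. It took the chelating diphosphine to hold firmly, with neither phosphorus leaving, yet it saw the site opposite P6 as a poor home for a hydride, which pushed the end uphill. It credited the aryl group on C5 with some help to the developing alkene, then trimmed that help for the ortho methyl, which twisted the ring and crowded the alkene against the phenyl groups, and for the distant electron-poor pyrimidine. It therefore pictured a hydride-alkene complex somewhat above the agostic minimum, reached through a late saddle point resembling it, with the bond from H5 to Pd3 almost complete and the bond from C5 to H5 largely gone.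

Now for the calculation, energies before distances. OrbMol v2 aims to copy ωB97M-V/def2-TZVPD, and a small network taught at that level on like steps corrected the electronic energies. Zero-point energy is missing from the electronic energies, and a hydrogen moves in this step. Barriers count from the first minimum, as gas-phase electronic energy. The computation shows a 4.8 kcal/mol barrier. The barrier comes from one initial conformer. On the barrier the forecaster said 5.5 kcal/mol, which is 0.7 kcal/mol too high. The end lies 1.5 kcal/mol above the start. The forecast of 3.5 kcal/mol for end minus start ended up 2.0 kcal/mol too high.

Follow the moving hydrogen next. C5-H5 is 1.18 Å before the step and 1.68 Å in the transition structure. The forecast of 1.55 Å for C5-H5 at the saddle point turned out 0.13 Å too short. At the saddle point Pd3-H5 is 1.59 Å, after the step 1.56 Å. On Pd3-H5 in the transition structure the forecaster said 1.60 Å, which is 0.01 Å too long.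

The remaining atoms around the metal complete the picture. Pd3-C5 is 2.34 Å before the step and 2.29 Å in the transition state. Pd3-C4 moves from 2.04 Å before the step to 2.16 Å at the saddle point and to 2.33 Å after the step. At the transition state C4-C5 measures 1.41 Å; it is 1.50 Å before the step and 1.36 Å after the step. Pd3-P6 passes from 2.25 Å before the step to 2.32 Å in the transition structure and to 2.37 Å after the step, while Pd3-P1 moves from 2.35 Å through 2.29 Å at the saddle to 2.24 Å. The angle P1-Pd3-H5 moves from 86° at the transition state to 74° after the step.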